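How high is the barrier of the step `COC(=O)[c:8]1[cH:1][cH:9]o[cH:7]1.FC(F)C[CH:3]=[O:2]>>COC(=O)[C:8]1=[CH:1][C@H:9]2O[C@@H:7]1[O:2][C@H:3]2CC(F)F`, and what do its transition state and its changing bonds look like?

The forecaster thought that the furan ring would be a poor diene, because it would have to give up the stabilization of its ring. The step drawn here, read from left to right, is a hetero-Diels-Alder reaction of a diene with a heterodienophile. Partner A is `COC(=O)[c:8]1[cH:1][cH:9]o[cH:7]1`, which bears C1, C7, C8 and C9, and partner B is `[O:2]=[CH:3]CC(F)F`, which bears O2 and C3. Read from the drawing, C9 and C7 are the two ring carbons joined to the ring oxygen, and the ester group stands on C8, next to C7. C3 is the carbonyl carbon of partner B, O2 is its carbonyl oxygen, and C3 also carries the difluoroethyl chain. Two bonds form, C9-C3 and C7-O2, so C9 and C7 end up joined through C3 and O2 as well as through the ring oxygen. In the drawn product C1-C8 rises to a double bond, while C9-C1, C8-C7 and C3-O2 each drops to a single bond.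

The forecaster reasoned that the ester group would draw density from the ring and leave partner A less willing to donate into partner B. It judged the aldehyde no strong dienophile and expected the pairing to be mismatched. The forecaster concluded that the climb should be a hard one. It expected the product to be only weakly favoured or even uphill in enthalpy, and it reasoned that the transition state should therefore be late. The forecaster argued that C9 would be the more nucleophilic end of the ring, since the ester group should deplete C7 more. It thought the difluoroethyl chain would make C3 more electrophilic, which would help the carbon-carbon bond and do little for the oxygen end. It pictured C9 attacking C3, and it expected C9-C3 to be short at the transition state. It expected C7-O2 to form later and to be long there, with O2 only loosely engaged.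

What does the saddle point look like? The calculation locates one with a single imaginary frequency of 523i cm-1, and along the path the bonds change in one stage. How far apart are the reacting atoms there? The optimised structure has a C9-C3 distance of 1.89 Å at the transition state; the forecast of 2.05 Å for C9-C3 was 0.16 Å too long. On the oxygen side the same structure has a C7-O2 distance of 1.97 Å. The forecast of 2.38 Å for C7-O2 was 0.41 Å too long. The path ends at a C9-C3 distance of 1.57 Å at the product end of the path and a C7-O2 distance of 1.45 Å. In the imaginary mode, C9-C3 makes up 59% of the stretching of the two forming bonds in the imaginary mode, and C7-O2 makes up 41% of the stretching of the two forming bonds in the imaginary mode.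

Now the energies. Energies are given in enthalpy at ωB97M-V/def2-TZVP//B3LYP-D3(BJ)/def2-SVP in the gas phase and a barrier is counted from the separated molecules, unless something else is named. Where does the energy of the climb go? The 27.9 kcal/mol of electronic energy to distort partner A, the 19.7 kcal/mol of electronic energy to distort partner B and the electronic interaction energy of -25.3 kcal/mol between them add up to the barrier of 22.3 kcal/mol in electronic energy above the separated molecules at B3LYP-D3(BJ)/def2-SVP in the gas phase. Of the two partners, the electronic distortion energy of partner B at B3LYP-D3(BJ)/def2-SVP in the gas phase, 19.7 kcal/mol, is smaller than that of partner A, 27.9 kcal/mol. How high is the climb itself? The step costs a 24.4 kcal/mol barrier in enthalpy above the separated molecules at ωB97M-V/def2-TZVP//B3LYP-D3(BJ)/def2-SVP in the gas phase. The blind forecast of 29.0 kcal/mol for the barrier in enthalpy above the separated molecules at ωB97M-V/def2-TZVP//B3LYP-D3(BJ)/def2-SVP in the gas phase was 4.6 kcal/mol too high. The overall balance of the step is a reaction energy that comes to 3.3 kcal/mol in enthalpy between the separate, relaxed molecules of the two sides at ωB97M-V/def2-TZVP//B3LYP-D3(BJ)/def2-SVP in the gas phase. What does a continuum medium do to the climb? The barrier, counted from the separated molecules, rises by 1.3 kcal/mol on the way from the gas phase into a conductor-like polarizable continuum model of acetonitrile, at B3LYP-D3(BJ)/def2-SVP, in electronic energy.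

What about the frontier orbitals? Partner A has the HOMO of partner A at -6.8 eV at B3LYP-D3(BJ)/def2-SVP and the LUMO of partner A at -1.0 eV at B3LYP-D3(BJ)/def2-SVP. Partner B has the HOMO of partner B at -7.6 eV at B3LYP-D3(BJ)/def2-SVP and the LUMO of partner B at -1.2 eV at B3LYP-D3(BJ)/def2-SVP. Across the pair, the gap from the HOMO of partner A to the LUMO of partner B at B3LYP-D3(BJ)/def2-SVP, 5.5 eV, is smaller than the gap from the HOMO of partner B to the LUMO of partner A at B3LYP-D3(BJ)/def2-SVP, 6.6 eV.

How does the charge move, and how far have the bonds come? The bond orders are of Wiberg's kind, in the IAO basis and the charges are IAO charges, at B3LYP-D3(BJ)/def2-SVP. Partner A has given up 0.27 e of charge at the transition state, and partner B has taken up 0.27 e of charge at the transition state. The carbonyl carbon carries a charge of 0.28 e on C3 at the reactant end of the path and then a charge of 0.13 e on C3 at the transition state. The carbonyl oxygen carries a charge of -0.38 e on O2 at the reactant end of the path and then a charge of -0.48 e on O2 at the transition state. The saddle structure has C9-C3 with a bond order of 0.57 and C7-O2 with a bond order of 0.38. Within the old ring it has C1-C8 with a bond order of 1.53, C9-C1 with a bond order of 1.22 and C8-C7 with a bond order of 1.20. The carbonyl group shows C3-O2 with a bond order of 1.34. C9-C3 has made 61% of its change in bond order, and C7-O2 has made 42% of its change in bond order. On average the two forming bonds stand at 52% of their change in bond order. The blind forecast that the transition state would be late does not hold: the saddle point is central.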